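`N[C:3]1([N:8]=[C:1]=O)CC[CH2:2]1`

Which of the bonds among C1, C2, C3 and N8 have to be made, and which broken, in `N[C:3]1([N:8]=[C:1]=O)CC[CH2:2]1>>N[C:3]1=[N:8][C:1](=O)[CH2:2]CC1`? Its class: steps of two public data sets, computed anew, in which bonds between the same elements form, break and change their order in the same pattern.

What is the reactant? It is a cyclobutane: a ring of four carbons, made up of C3, C2 and two further methylene carbons. C3 carries two groups outside the ring, an amino group and an isocyanate group bound through N8. Within that group N8 is double-bonded to C1, and C1 is double-bonded to oxygen. C2 is a ring methylene, bonded to C3 and to one of the other two methylene carbons.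

What sits at the reacting atoms? C2 bears two hydrogens. C1, C3 and N8 bear none. The amino group stands on C3 at both ends of the reaction as drawn.

Which bonds change? C2-C3 breaks, and the cyclobutane ring opens there. C2-C1 forms, so the methylene carbon C2 changes its partner from C3 to C1. C3-N8, drawn single in the reactant, rises to a double bond. C1-N8 drops to a single bond. At the saddle point the reacting atoms C1, C2, C3 and N8 form a ring of four atoms.

What is new in the product? It has a six-membered ring, which holds N8 and C1 along with the four carbons of the former cyclobutane. C1 is now a carbonyl carbon bearing C2 and N8, and C3 bears the amino group and a double bond to N8.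

Both barriers are electronic energies in the gas phase, counted from the minimum at the reactant end of the path, on geometries from B3LYP-D3(BJ)/def2-SVP. From M06-2X/def2-TZVP to ωB97M-V/def2-TZVP this step's barrier goes from 48.3 kcal/mol to 47.1 kcal/mol: by -1.2 kcal/mol. In its class, 135 steps computed alike, the same change comes to +0.7 kcal/mol in the median and to between -1.7 kcal/mol and +2.5 kcal/mol in eight of ten: this step lies inside that span. In eight of ten or more of these steps the class's median, added to the barrier at M06-2X/def2-TZVP, gave the barrier at ωB97M-V/def2-TZVP to within 2.4 kcal/mol: on a next step of the class computed alike allow for that much. For this step too the sum came within the allowance: 49.0 kcal/mol, 1.9 kcal/mol from its barrier at ωB97M-V/def2-TZVP; without the median added the miss is 1.2 kcal/mol; this step is itself among the 135 steps counted.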